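I start with what is drawn. The reactant is `C=[C:5]=[CH:8][C:6](C)(C)[CH:7]=O`. C6 is a quaternary carbon. It carries two methyl groups, the aldehyde carbon C7 and the allene end C8. C8 has one hydrogen and is double-bonded to C5, the central allene carbon. C5 carries a terminal methylene group on its other side. C7 is a formyl carbon, with its oxygen and one hydrogen.

The product is `C=[C:5]1[C@@H:8]([CH:7]=O)[C:6]1(C)C`. Here C5, C8 and C6 make a three-membered ring. The methylene group still hangs on C5. The formyl group now sits on C8. The two methyl groups stay on C6.

I list the changes. C6-C5 forms. C7-C8 forms. C6-C7 breaks. C8-C5 drops to a single bond. So the formyl group moves from one carbon to its neighbour, and a small ring closes in the same step.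

What would one expect from the structures alone? The forecaster reasoned that the energy should go up toward a product with a small ring, and that the transition state should therefore be late. It thought that the central allene carbon would draw C6 toward it, so that ring closure should come before the loss of the bond to the formyl carbon. The forecaster pictured the formyl carbon sliding across only afterwards, with a flattening on the descent, so that the path would run in two stages through a single transition state. For the height, it argued that a carbon shift joined to a ring closure, with no polar help, should cost a great deal.

Now I walk the path. I need conventions. On the energies, barriers are counted from the minimum at the reactant end of the path; unless something else is named they are given in electronic energy, in the gas phase, at B3LYP-D3(BJ)/def2-SVP. On the bonds, by bond order is meant the Wiberg bond order in the IAO basis.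

I look at the start of the stretch. Where do the three bonds stand there, and what has been paid? In the calculation, at 2% of the stretch of the path in which the bonds change the electronic energy at B3LYP-D3(BJ)/def2-SVP in the gas phase is 49.2 kcal/mol above the minimum at the reactant end of the path, with C6-C5 at 2.13 Å (bond order 0.13), C7-C8 at 2.15 Å (0.13), C6-C7 at 1.48 Å (0.97).

Next I want the top. How high is it? The climb comes out as a 68.9 kcal/mol barrier in electronic energy above the minimum at the reactant end of the path at B3LYP-D3(BJ)/def2-SVP in the gas phase. The second level on the same geometry gives a 67.7 kcal/mol barrier in electronic energy above the minimum at the reactant end of the path at ωB97M-V/def2-TZVP//B3LYP-D3(BJ)/def2-SVP in the gas phase. On the height, the blind forecast of 48.0 kcal/mol for the barrier in electronic energy above the minimum at the reactant end of the path at B3LYP-D3(BJ)/def2-SVP in the gas phase was 20.9 kcal/mol too low.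

Where on the path does this top lie? The transition state comes at 32% of the stretch of the path in which the bonds change. I look at the four reacting atoms there: at 32% of the stretch of the path in which the bonds change the electronic energy at B3LYP-D3(BJ)/def2-SVP in the gas phase is 68.9 kcal/mol above the minimum at the reactant end of the path, with C6-C5 at 1.76 Å (bond order 0.58), C7-C8 at 2.06 Å (0.28), C6-C7 at 1.56 Å (0.86). The blind forecast that the transition state would be late does not hold: judged by how far the bond changes have come, the transition state is early.

Now the sequence. I ask where each bond passes its midpoint. C6-C5 reaches half of its change at 28% of the stretch of the path in which the bonds change. For the migrating carbon's new bond, C7-C8 reaches half of its change at 51% of that stretch. For its old bond, C6-C7 reaches half of its change at 66% of that stretch. As to which of ring closure and cleavage moves sooner, the blind forecast that C6-C5 would change before C6-C7 along the path holds: along the path C6-C5 changes before C6-C7.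

Does the path pause anywhere? Regarding its shape, the forecast that the path would run in two stages does not hold: along the path the bonds change in one stage.

I go to the product end and check the ring and the formyl group one more time. The computed path shows that at 99% of the stretch of the path in which the bonds change the electronic energy at B3LYP-D3(BJ)/def2-SVP in the gas phase is 37.8 kcal/mol above the minimum at the reactant end of the path, with C6-C5 at 1.44 Å (bond order 0.98), C7-C8 at 1.49 Å (1.03), C6-C7 at 2.15 Å (0.15).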